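One bond has to be made and one has to be broken in `CCC[S:9][O:8][CH2:2][C:1]#[C:6]C>>CCC[S@@:9]([C:6](C)=[C:1]=[CH2:2])=[O:8]`: C6-S9 forms and C2-O8 breaks. As drawn, from left to right, this step is a [2,3]-sigmatropic rearrangement of a propargylic sulfenate to an allenyl sulfoxide. The reactant `C[C:6]#[C:1][CH2:2][O:8][S:9]CCC` is an open chain. Its sulfur, S9, is divalent, with a propyl group on one side and O8 on the other. O8 is bonded to S9 and to the methylene carbon C2, which bears two hydrogens and joins the alkyne at C1. The triple bond runs from C1 to C6, and C6 carries a methyl group. Read along the chain from sulfur, the five reacting atoms are S9, O8, C2, C1 and C6, and the two ends of that run, S9 and C6, share no bond in the reactant. No bond of the propyl group or of the methyl group changes in this step, and the two hydrogens on C2 stay on that carbon. The new bond C6-S9 joins those two ends, and at the saddle point the reacting atoms form a ring of five atoms. With C2-O8 lost in the same step, O8 stays bonded to sulfur alone. Three further bonds change order: O8-S9 rises to a double bond, C1-C2 rises to a double bond, and C6-C1, a triple bond in the reactant, is a double bond in the product. New in the product `[CH2:2]=[C:1]=[C:6](C)[S@@:9](=[O:8])CCC` are a sulfoxide sulfur, S9, drawn with a defined configuration and bearing the propyl group, O8 and C6, and an allene running from C6 through C1 to the terminal methylene carbon C2, with the methyl group and the sulfur both on C6. Electronic energies in the gas phase, barriers from the reactant at its lowest located minimum; both levels on geometries from B3LYP-D3(BJ)/def2-SVP. The barrier of this step: 22.1 kcal/mol at B3LYP-D3(BJ)/def2-SVP; 23.9 kcal/mol at ωB97M-V/def2-TZVP; the move, +1.8 kcal/mol. For that change the class's median is +1.4 kcal/mol over 65 steps computed alike; eight of ten lie between 0.0 kcal/mol and +2.8 kcal/mol; this step lies inside that span. Add the class's median to a barrier at B3LYP-D3(BJ)/def2-SVP: in eight of ten or more of these steps the sum lay within 1.4 kcal/mol of the barrier at ωB97M-V/def2-TZVP; on a next step of the class allow for as much. For this step too the sum came within the allowance: 23.5 kcal/mol, 0.4 kcal/mol from its barrier at ωB97M-V/def2-TZVP; with nothing added the two barriers lie 1.8 kcal/mol apart; this step is itself among the 65 steps counted.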